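I look at the groups first. In `C[C:6]#[C:2]C` a methyl group sits on each of C2 and C6, and these two carbons share the triple bond. In `CC(C)(C)[S:3][OH:1]` a tert-butyl group sits on S3, S3 carries O1, and O1 carries H1. The step as drawn is `C[C:6]#[C:2]C.CC(C)(C)[S:3][OH:1]>>CC(C)(C)[S@:3](/[C:2](C)=[CH:6]/C)=[O:1]`. I read the changes off the two sides. C6-H1 forms. C2-S3 forms. O1-H1 breaks. C6-C2 is triple on the left and double on the right. O1-S3 is single on the left and double on the right.

The step drawn here, read from left to right, is a syn addition of a sulfenic acid to an alkyne over five centres, giving the vinyl sulfoxide.

Now I ask what I mean by the barrier of this one saddle point. Which kind of energy do I quote? From which zero do I count? How far apart do the answers lie?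

I fix my convention before I quote anything. What follows is electronic energy at ωB97M-V/def2-TZVP on geometries from B3LYP-D3(BJ)/def2-SVP in the gas phase, with each barrier counted from the separated molecules, wherever nothing else is named. My first number is a barrier of 17.7 kcal/mol above the separated molecules, in electronic energy at ωB97M-V/def2-TZVP//B3LYP-D3(BJ)/def2-SVP in the gas phase.

I go through the kinds of energy one at a time. With zero-point energy I have a barrier of 16.3 kcal/mol above the separated molecules, in electronic energy with zero-point energy at ωB97M-V/def2-TZVP//B3LYP-D3(BJ)/def2-SVP in the gas phase. Enthalpy is my next stop, and there I have a barrier of 15.6 kcal/mol above the separated molecules, in enthalpy at ωB97M-V/def2-TZVP//B3LYP-D3(BJ)/def2-SVP in the gas phase.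

The free energy of activation is the free energy of the transition state minus the free energy of the starting point. I begin with the harmonic treatment, which gives a barrier of 28.8 kcal/mol above the separated molecules, in free energy (harmonic, 1 atm) at ωB97M-V/def2-TZVP//B3LYP-D3(BJ)/def2-SVP in the gas phase. I switch to the treatment of low modes and write down a barrier of 28.6 kcal/mol above the separated molecules, in free energy (low modes after Grimme, 1 atm) at ωB97M-V/def2-TZVP//B3LYP-D3(BJ)/def2-SVP in the gas phase. The standard state is the last thing I change. In the harmonic treatment I now have a barrier of 26.9 kcal/mol above the separated molecules, in free energy (harmonic, 1 M) at ωB97M-V/def2-TZVP//B3LYP-D3(BJ)/def2-SVP in the gas phase. With the low modes I have a barrier of 26.7 kcal/mol above the separated molecules, in free energy (low modes after Grimme, 1 M) at ωB97M-V/def2-TZVP//B3LYP-D3(BJ)/def2-SVP in the gas phase.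

Now I turn to the zero. Two partners offer two starting points, the separated molecules and the complex they form. From the complex, the calculation gives a barrier of 24.9 kcal/mol above the complex of the two partners, in electronic energy at ωB97M-V/def2-TZVP//B3LYP-D3(BJ)/def2-SVP in the gas phase. I keep that zero and return to free energy with the low modes, where I find a barrier of 24.5 kcal/mol above the complex of the two partners, in free energy (low modes after Grimme, 1 atm) at ωB97M-V/def2-TZVP//B3LYP-D3(BJ)/def2-SVP in the gas phase.

Last, I follow the step to its end. It leads to `C/C=C(\C)[S@](=O)C(C)(C)C`. The step shows a reaction energy of -19.2 kcal/mol between the minima at the two ends of the path, in electronic energy at ωB97M-V/def2-TZVP//B3LYP-D3(BJ)/def2-SVP in the gas phase. I also find a reaction energy of -13.5 kcal/mol between the minima at the two ends of the path, in electronic energy at B3LYP-D3(BJ)/def2-SVP in the gas phase.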